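In `[H]/[N:6]=[N:7]/[C:8](=C)[C:1](=C)O>>[H]/[N:6]=[N+:7](/[C-:8]=C)[C:1](=C)O`, the reacting carbon C1 carries a hydroxyl group and a methylene end, its neighbour C8 carries a second methylene end, and N7 sits on C8 with a double bond to N6, which bears a single hydrogen. A carbon-nitrogen bond forms and a carbon-carbon bond breaks: this pattern the step shares with the other members of its class, steps that start from one molecule, all from two public data sets, all recomputed alike. Of a structure only the changing bonds, and which of them have an atom in common, decide on membership; 10 non-hydrogen atoms is the largest member's size. The reactant has seven non-hydrogen atoms: four carbons, two nitrogens and one oxygen, in one open chain with no ring. Its carbons make up a diene: the methylene carbon on C1, then C1, C8 and the methylene carbon on C8, with a double bond at each end and C1-C8 as the single bond between them. The step shifts C1, with its hydroxyl group and its methylene end, from C8 to the neighbouring N7. C1-C8 breaks and C1-N7 forms. At the saddle point three of the four labelled atoms form a ring, and the other labelled atom lies outside it. In the product N7 carries N6, C8 and C1 and a formal positive charge, and C8, left with N7 and its methylene end, bears a formal negative charge. Both barriers are electronic energies in the gas phase, counted from the minimum at the reactant end of the path, on geometries from B3LYP-D3(BJ)/def2-SVP. Between M06-2X/def2-TZVP and ωB97M-V/def2-TZVP this step's barrier moves by +2.8 kcal/mol: from 81.8 kcal/mol to 84.6 kcal/mol. Eight of ten of the 297 steps of its class computed alike show a move between -1.4 kcal/mol and +2.3 kcal/mol, with a median of -0.6 kcal/mol: this step lies over the upper end of that span. Here the allowance outweighs the class's median move, -0.6 kcal/mol; for a next step computed alike expect the barrier at ωB97M-V/def2-TZVP within 2.9 kcal/mol of its barrier at M06-2X/def2-TZVP plus the class's median: eight of ten or more of the counted steps lay inside. With nothing added this step's barriers at M06-2X/def2-TZVP and at ωB97M-V/def2-TZVP lie 2.8 kcal/mol apart; the sum with the median, 81.2 kcal/mol, is 3.4 kcal/mol off, outside the allowance; here the barrier at M06-2X/def2-TZVP taken as it is lies nearer than the sum. This step is one of the 297 steps counted.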